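Exam question: starting from the two partners in `CC1(C)CC(=O)[N-:8][N+:1]1=[CH2:7].N#CC[N:5]=[CH2:6]>>CC1(C)CC(=O)[N:8]2[N:1]1[CH2:7][CH2:6][N:5]2CC#N`, which bonds change, where on the path does the transition state lie, and in what order do the new bonds form?

At the reactant end the two molecules are still separate, and each can be read from its drawing. One partner, `CC1(C)CC(=O)[N-:8][N+:1]1=[CH2:7]`, is a five-membered ring of N1, N8, a carbonyl carbon, a methylene carbon and a carbon that bears two methyl groups. N1 carries the positive formal charge and a double bond to C7, a methylene end outside the ring, while N8, bonded to N1 and to the carbonyl carbon, carries the negative formal charge. The chain C7, N1, N8 is the part of this molecule that reacts. The other partner, `N#CC[N:5]=[CH2:6]`, is an imine: C6 is a methylene carbon doubly bonded to N5, and N5 bears a cyanomethyl group. The cyano group and the two methyl groups stand unchanged in the product, `CC1(C)CC(=O)[N:8]2[N:1]1[CH2:7][CH2:6][N:5]2CC#N`.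

The step drawn here, read from left to right, is a 1,3-dipolar cycloaddition of an azomethine imine to an imine. This way round is one of two ways in which these two partners could add; calculation alone does not settle which way such partners take in an experiment.

Comparing the two sides of the drawing gives the bonds. C7 becomes bonded to C6, and N8 becomes bonded to N5, so two bonds form. C7-N1 drops to a single bond, and C6-N5 drops to a single bond. The atoms N1, C7, C6, N5 and N8 then make up a new five-membered ring, which shares N1 and N8 with the old ring. The formal charges on N1 and N8 are gone in the product. The transition state is endo. What the drawing leaves open is how the path runs between these two ends.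

Unless the sentence names something else, read every energy as electronic energy at B3LYP-D3(BJ)/def2-SVP in the gas phase and every barrier as measured from the complex of the two partners. Bond orders are Wiberg bond orders in the IAO basis.

Watch the pairs C7 with C6 and N8 with N5: at 24% of the stretch of the path in which the bonds change, the electronic energy at B3LYP-D3(BJ)/def2-SVP in the gas phase is 18.0 kcal/mol above the complex of the two partners, with C7-C6 at 2.22 Å (bond order 0.22), N8-N5 at 2.51 Å (0.11).

Where does the transition state lie? 41% of the stretch of the path in which the bonds change lies before the transition state. By a second measure, the two forming bonds have made 42% of their change in bond order at the transition state, on average: by that measure (under 40% early, over 60% late) it is central; where it lies on the way, in per cent of the stretch, is another measure. Crossing this transition state takes a barrier that comes to 23.9 kcal/mol in electronic energy above the complex of the two partners at B3LYP-D3(BJ)/def2-SVP in the gas phase. Beside it stands a barrier that comes to 29.2 kcal/mol in electronic energy above the complex of the two partners at ωB97M-V/def2-TZVP//B3LYP-D3(BJ)/def2-SVP in the gas phase.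

Do C7-C6 and N8-N5 change together or one after the other? Along the path N8-N5 lags behind C7-C6. In figures, C7-C6 is half changed at 38% of the stretch of the path in which the bonds change, and N8-N5 is half changed at 66% of that stretch. The path runs in one stage.

Turn now to N8 and N5: at 76% of the stretch of the path in which the bonds change, the electronic energy at B3LYP-D3(BJ)/def2-SVP in the gas phase is 17.0 kcal/mol above the complex of the two partners, with C7-C6 at 1.58 Å (bond order 0.93), N8-N5 at 1.91 Å (0.61). From the point at 76% of that stretch the energy has 19.9 kcal/mol yet to fall to the minimum at the product end of the path. The step has a -2.9 kcal/mol reaction energy in electronic energy between the minima at the two ends of the path at B3LYP-D3(BJ)/def2-SVP in the gas phase.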